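Start from what's drawn: `C=C[N:7]=[N+:9]=[N-:3].FC(F)(F)OC[C:4]#[CH:2]>>C=C[n:7]1[n:9][n:3][c:4](COC(F)(F)F)[cH:2]1`. Take the azide: a vinyl group sits directly on N7, N9 is the middle nitrogen, and N3 is the terminal nitrogen, which carries no substituent. On the alkyne, C2 carries a hydrogen and nothing else, while C4 carries a methylene group that leads through an oxygen to the trifluoromethyl group.

As drawn, from left to right, this step is a 1,3-dipolar cycloaddition of an azide to an alkyne.

Two bonds form, N7-C2 and N3-C4. So the vinyl group ends up on a ring nitrogen with the hydrogen-bearing carbon C2 next to it, and the side chain ends up on C4, next to N3. The product has a five-membered ring of three nitrogens and two carbons.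

The saddle point of this step and the minima on both sides were optimised at B3LYP-D3(BJ)/def2-SVP; every other level here is a single point on those geometries. Three things to pin down: how high is the barrier at each level, how far does that number shift when the level changes, and what does the reaction energy come to at each one? The level is B3LYP-D3(BJ)/def2-SVP in the gas phase, the energies are given in electronic energy and a barrier is counted from the separated molecules, unless something else is named.

The shifts come first, each one measured from the geometry's own level. Take the change of basis set, with the functional staying the same: with B3LYP-D3(BJ)/def2-SVP as the reference, B3LYP-D3(BJ)/6-31G(d)//B3LYP-D3(BJ)/def2-SVP moves the barrier, counted from the separated molecules, by no more than 0.8 kcal/mol, in electronic energy in the gas phase: the two values count as about the same. Next comes a change of functional on the same basis set: with B3LYP-D3(BJ)/def2-SVP as the reference, PBE0-D3(BJ)/def2-SVP//B3LYP-D3(BJ)/def2-SVP moves the barrier, counted from the separated molecules, by no more than 0.2 kcal/mol, in electronic energy in the gas phase: the two values count as about the same. The last level changes both functional and basis set: with B3LYP-D3(BJ)/def2-SVP as the reference, ωB97X-D/6-311+G(d,p)//B3LYP-D3(BJ)/def2-SVP gives a barrier, counted from the separated molecules, that is 5.9 kcal/mol higher, in electronic energy in the gas phase.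

Now the barriers themselves, in the same order, with the geometry's own level at the head. On the geometries optimised at B3LYP-D3(BJ)/def2-SVP, the saddle point's and those of the minima on both sides, the barrier in electronic energy above the separated molecules in the gas phase comes to 12.2 kcal/mol at B3LYP-D3(BJ)/def2-SVP, 11.4 kcal/mol at B3LYP-D3(BJ)/6-31G(d), 12.0 kcal/mol at PBE0-D3(BJ)/def2-SVP and 18.1 kcal/mol at ωB97X-D/6-311+G(d,p).

Last, the step from end to end: how much energy lies between the two separate starting molecules and the relaxed product? The calculation gives a reaction energy of -74.7 kcal/mol at B3LYP-D3(BJ)/def2-SVP in the gas phase, in electronic energy, between the separate, relaxed molecules of the two sides. The change of basis set comes with a reaction energy of -76.4 kcal/mol at B3LYP-D3(BJ)/6-31G(d)//B3LYP-D3(BJ)/def2-SVP in the gas phase, in electronic energy, between the separate, relaxed molecules of the two sides. The change of functional comes with a reaction energy of -83.9 kcal/mol at PBE0-D3(BJ)/def2-SVP//B3LYP-D3(BJ)/def2-SVP in the gas phase, in electronic energy, between the separate, relaxed molecules of the two sides. The level that changes both has a reaction energy of -75.7 kcal/mol at ωB97X-D/6-311+G(d,p)//B3LYP-D3(BJ)/def2-SVP in the gas phase, in electronic energy, between the separate, relaxed molecules of the two sides.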